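Bonds to keep track of in `COC(=O)N[c:8]1nc[cH:9][n:2][n:1]1.c1cncc([C:5]#[CH:4])c1>>COC(=O)N[c:8]1nc[cH:9][c:5](-c2cccnc2)[cH:4]1.[N:2]#[N:1]`: C8-C4 and C9-C5 form, C8-N1 and N2-C9 break. Partner A is `COC(=O)N[c:8]1nc[cH:9][n:2][n:1]1`, which bears N1, N2, C8 and C9, and partner B is `[CH:4]#[C:5]c1cccnc1`, which bears C4 and C5. The step drawn here, read from left to right, is a Diels-Alder reaction of a triazine or pyridazine with an alkyne in which dinitrogen leaves in the same kinetic step. From the saddle point the path followed at this level leads down to the aromatic ring and dinitrogen and passes the bicyclic adduct's geometry without stopping at a minimum.

Now the drawing itself. Partner A is a six-membered ring, and the ring of the drawn product is six-membered as well. In the product, C4 and C5 stand where N1 and N2 stood, and those two nitrogens leave as `N#N`. C8 carries the nitrogen of the methyl carbamate group, and C9 carries a hydrogen. C4 is the alkyne end with its hydrogen, and C5 carries the pyridine ring. Each pair of partner atoms therefore has two unlike ends.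

Open questions for the saddle point. Are the two new bonds equally long there? Have the ring bonds to the leaving nitrogens moved at all? Which partner gives electrons? And what does it cost to bend each partner into shape?

Take the new bonds to begin with: C8-C4 at the transition state, 2.08 Å, is shorter than C9-C5, 2.19 Å. The ring bonds start from a C8-N1 distance of 1.35 Å at the reactant end of the path and an N2-C9 distance of 1.33 Å. In the saddle-point structure, C8-N1 at the transition state, 1.40 Å, and N2-C9, 1.38 Å, are about the same.

Lengths alone leave the progress open, and bond orders come in here: by bond order is meant the Wiberg bond order in the IAO basis, by charge the IAO charge, at B3LYP-D3(BJ)/def2-SVP. On average the four forming and breaking bonds stand at 20% of their change in bond order at the transition state, and the transition state is early. How do the four bonds run along the path? The path runs in two stages through a single transition state, with no minimum between them. Along the path C8-C4 and C9-C5 change together, and along the path N2-C9 and C8-N1 change together. Along the path C8-N1 lags behind C8-C4.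

What is moving at the saddle point? The structure has a single imaginary frequency of 532i cm-1. C8-C4 makes up 55% of the stretching of the four forming and breaking bonds in the imaginary mode, and C9-C5 makes up 42% of the stretching of the four forming and breaking bonds in the imaginary mode.

On the electrons, partner B has given up 0.05 e of charge at the transition state, and partner A has taken up 0.05 e of charge at the transition state.

Energies now. Here the level is ωB97X-D/def2-TZVP//B3LYP-D3(BJ)/def2-SVP in the gas phase, energies are told in electronic energy and a barrier is measured from the complex of the two partners, save where something else is named. How high is the climb? The calculation gives a 32.9 kcal/mol barrier above the complex of the two partners, in electronic energy at ωB97X-D/def2-TZVP//B3LYP-D3(BJ)/def2-SVP in the gas phase.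

Next, the bending cost of each partner: the electronic distortion energy of partner B at B3LYP-D3(BJ)/def2-SVP in the gas phase, 13.8 kcal/mol, is smaller than that of partner A, 25.1 kcal/mol. Against that stands an electronic interaction energy of -16.8 kcal/mol between the two distorted partners at the transition state at B3LYP-D3(BJ)/def2-SVP in the gas phase.

Where does the step end? The path closes with a reaction energy of -97.8 kcal/mol between the minima at the two ends of the path, in electronic energy at ωB97X-D/def2-TZVP//B3LYP-D3(BJ)/def2-SVP in the gas phase.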